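`CC(C)(C)C[C@@:7]1([Cl:9])[N:1]=[N:8]1>>CC(C)(C)C[C:7][Cl:9].[N:1]#[N:8]`

`COC(=O)OC[C@@:7]1([Cl:9])[N:1]=[N:8]1>>COC(=O)OC[C:7][Cl:9].[N:1]#[N:8]`

As drawn, from left to right, either reaction is a loss of dinitrogen from a diazirine to a carbene.

The single change between the two structures: the tert-butyl member carries a tert-butyl group where the methoxycarbonyloxy member carries a methoxycarbonyloxy group. Everything else around the ring is drawn identically. Note for later: each reactant holds a three-membered ring of one carbon and two nitrogens. In both members the ring carbon C7 carries Cl9 and a methylene carbon, and N1 and N8 are the ring nitrogens. Bonds as drawn, the same for both members: C7-N1 breaks and C7-N8 breaks, and no bond forms. N1-N8, drawn double in the ring, is the triple bond of the dinitrogen product. The other product is the carbene, where C7 is left with two bonds, one to Cl9 and one to the methylene carbon. Where the changed group sits: on that methylene carbon. The methylene stands next to C7, and the group is one atom further off, with the methylene between it and C7. In the tert-butyl member a quaternary carbon is attached to the methylene; in the methoxycarbonyloxy member it is an oxygen, which leads on to the carbonyl carbon and its methoxy group.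

No structure is optimised anew for the other kind of energy: geometries and harmonic frequencies are those of B3LYP-D3(BJ)/def2-SVP; the two barriers have the same kind of zero: the reactant at its lowest located minimum; the level B3LYP-D3(BJ)/def2-SVP and the gas phase apply to every barrier here; which barrier is the lower is said only for gaps over 1.0 kcal/mol; 298.15 K and 1 atm, ideal gas, are the conditions of the free energies. For the tert-butyl member the barrier in electronic energy is 35.2 kcal/mol, for the methoxycarbonyloxy member it is 32.0 kcal/mol, a gap of 3.2 kcal/mol with the methoxycarbonyloxy member as the lower. In free energy the barrier is 32.4 kcal/mol for the tert-butyl member and 29.7 kcal/mol for the methoxycarbonyloxy member: the two lie 2.7 kcal/mol apart, and the methoxycarbonyloxy member has the lower barrier. Between electronic energy and free energy the two barriers move by -2.8 kcal/mol (the tert-butyl member) and -2.3 kcal/mol (the methoxycarbonyloxy member): the gap (the methoxycarbonyloxy member's barrier less the tert-butyl member's) goes from -3.2 kcal/mol to -2.7 kcal/mol and so moves by 0.5 kcal/mol. Over 102 counted pairs, made of 78 reactions of this class, a gap moves by 0.5 kcal/mol in the median where a barrier moves by 2.3 kcal/mol (sizes alone), and by 1.2 kcal/mol or less in eight pairs of ten; among the 60 pairs with a called gap in electronic energy the order is the same in free energy for 50, the other way round for none and too close to call for 10; the count takes in this pair too. Where a further pair of the class comes in, what the gap is in electronic energy serves as the estimate in free energy, and eight of ten stay within 1.2 kcal/mol of that; a single barrier is another matter: its median move, 2.3 kcal/mol, is at least twice the gap's, 0.5 kcal/mol; these numbers leave aside how near the harmonic treatment comes to the truth. Worked on this pair: a move of 0.5 kcal/mol, within the allowance of 1.2 kcal/mol; the order of the two holds, with the methoxycarbonyloxy member the lower in electronic energy as in free energy.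

How often such an estimate holds was counted on some computed cases of the class; for further cases it may hold less often.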